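At first sight of the two structures the forecaster thought of an unusual reaction type. The reaction as drawn is `[H]/[N:8]=[CH:6]/[CH:5]=[C:7](/C)[NH2:2].C=[CH:3]C>>C=[C:3](C)[C:7](C)(/[CH:5]=[CH:6]\[NH2:8])[NH2:2]`. Partner A is `C=[CH:3]C`, which bears C3 and H3, and partner B is `[H]/[N:8]=[CH:6]/[CH:5]=[C:7](/C)[NH2:2]`, which bears N2, C5, C6, C7 and N8.

What must change can be read off the drawing. C3 carries a methyl group, a methylene end and H3, while C7 carries a methyl group and the amino group with N2. The C7-C3 bond forms, the N8-H3 bond forms and the C3-H3 bond breaks. Along the chain, C5-C6 rises to a double bond, while N8-C6 and C7-C5 each drop to a single bond.

How hard should that be? The forecaster reasoned that this would be a group transfer of the ene type, with H3 taken from a doubly bonded carbon in place of an allylic one. The forecaster pictured a ring of six atoms closing through C3, H3, N8, C6, C5 and C7. The forecaster thought a vinylic carbon-hydrogen bond strong and poorly aligned for delivery, so the barrier should be much higher than that of a normal allylic ene reaction. The forecaster argued that the amino group on C7 would do nothing to help the forming bond. From these considerations the forecaster guessed one figure for the barrier.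

What should the transition state look like? The forecaster expected the thermochemistry to lean neither way, and it reasoned that the hydrogen transfer would then be roughly symmetric. The forecaster guessed equal lengths for C3-H3 and N8-H3. The forecaster judged that the transition state would be central.

How high is the climb? Unless something else is named, an energy here is an electronic energy at ωB97M-V/def2-TZVP on geometries from B3LYP-D3(BJ)/def2-SVP in the gas phase, and a barrier is counted from the separated molecules. Keeping the structures of the saddle point and of the minima on both sides as B3LYP-D3(BJ)/def2-SVP gave them, the barrier in electronic energy above the separated molecules in the gas phase is 42.6 kcal/mol at B3LYP-D3(BJ)/def2-SVP, 46.9 kcal/mol at M06-2X/def2-TZVP and 47.9 kcal/mol at ωB97M-V/def2-TZVP. The blind forecast of 50.0 kcal/mol for the barrier in electronic energy above the separated molecules at ωB97M-V/def2-TZVP//B3LYP-D3(BJ)/def2-SVP in the gas phase was 2.1 kcal/mol too high.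

What does it cost to bring the partners into that arrangement? The 35.0 kcal/mol of electronic energy to distort partner A, the 32.3 kcal/mol of electronic energy to distort partner B and the electronic interaction energy of -24.7 kcal/mol between them add up to the barrier of 42.6 kcal/mol in electronic energy above the separated molecules at B3LYP-D3(BJ)/def2-SVP in the gas phase. The electronic distortion energy of partner B at B3LYP-D3(BJ)/def2-SVP in the gas phase, 32.3 kcal/mol, is smaller than that of partner A, 35.0 kcal/mol.

What do the frontier orbitals of the two partners show? The gap from the HOMO of partner B to the LUMO of partner A at B3LYP-D3(BJ)/def2-SVP, 5.7 eV, is smaller than the gap from the HOMO of partner A to the LUMO of partner B at B3LYP-D3(BJ)/def2-SVP, 6.6 eV.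

Does charge pass between the partners? Charges are IAO charges and bond orders are Wiberg bond orders in the IAO basis, at B3LYP-D3(BJ)/def2-SVP. Partner B has given up 0.06 e of charge at the transition state, and partner A has taken up 0.06 e of charge at the transition state. The migrating atom goes from a charge of 0.14 e on H3 at the reactant end of the path to a charge of 0.20 e on H3 at the transition state.

How far has the hydrogen travelled? On the carbon side the path starts from C3-H3 at 1.10 Å at the reactant end of the path, and next comes C3-H3 at 1.43 Å at the transition state. The forecast of 1.35 Å for C3-H3 was 0.08 Å too short, which counts as a hit.

On the nitrogen side the path has N8-H3 at 1.25 Å and then N8-H3 at 1.02 Å at the product end of the path. The blind forecast of 1.35 Å for N8-H3 at the transition state was 0.10 Å too long, which counts as a hit.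

What of the new carbon-carbon link? Between C3 and C7 the path runs through C7-C3 at 2.26 Å and on to C7-C3 at 1.55 Å at the product end of the path.

How far has each bond come in electronic terms? Along the chain from N8 to C7 the computed structure has an N8-C6 bond order of 1.37 at the transition state, a C5-C6 bond order of 1.53 and a C7-C5 bond order of 1.22. C7-C3 has covered 35% of the way to its product bond order. N8-H3 has covered 58% of the way to its product bond order, and C3-H3 has covered 59% of the way to its product bond order. On average the three forming and breaking bonds stand at 51% of their change in bond order. The blind forecast that the transition state would be central holds: this is a central transition state.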